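The bonds to make and break in `CC/[C:7]([CH:3]=[CH2:9])=[CH:10]/[CH:8]=[CH:11]\[C:5](C)=[CH2:1]>>CC[C:7]1=[CH:3]/[CH2:9][CH2:1]\[C:5](C)=[CH:11]/[CH:8]=[CH:10]\1`: C9-C1 forms as the one new bond, and nothing breaks outright. Reading along the chain of the reactant, the carbons run C9, C3, C7, C10, C8, C11, C5, C1, with the ethyl group on C7 and the methyl group on C5. Double and single bonds alternate along that chain, and both ends are methylene-type carbons, C9 and C1. C9-C3 drops to a single bond, as do C7-C10, C8-C11 and C5-C1. C3-C7, C10-C8 and C11-C5 each rise to a double bond. Joining C9 to C1 closes a ring, and the product as drawn has eight ring atoms, with the ethyl group still on C7 and the methyl group still on C5.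

As drawn, from left to right, this step is an 8 pi electrocyclic ring closure of an octatetraene. The barrier is counted from the lowest conformer of the tetraene; the reactant end of the computed path is a coiled form of the chain that lies above that conformer, so a height counted from that end is smaller and is not the barrier of the reaction.

Setup, for when I come back to this: the saddle point and the minima on both sides were optimised at B3LYP-D3(BJ)/def2-SVP, and every other level here is a single point on those geometries. Two things are open. How high is the saddle point at the level of the geometries? And how far does that height differ at the other two levels, one with the same functional and a larger basis set, one with another functional and another basis set?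

Energies are given in electronic energy at B3LYP-D3(BJ)/def2-SVP in the gas phase and a barrier is counted from the reactant at its lowest located minimum, unless something else is named. The calculation gives the step a barrier that comes to 11.6 kcal/mol in electronic energy above the reactant at its lowest located minimum at B3LYP-D3(BJ)/def2-SVP in the gas phase. Next to that barrier stands a -14.7 kcal/mol reaction energy in electronic energy between the reactant and the product, each at its lowest located minimum at B3LYP-D3(BJ)/def2-SVP in the gas phase.

Now the same functional with the next basis set. Here the step has a barrier that comes to 12.4 kcal/mol in electronic energy above the reactant at its lowest located minimum at B3LYP-D3(BJ)/def2-TZVP//B3LYP-D3(BJ)/def2-SVP in the gas phase. Beside it comes a -11.8 kcal/mol reaction energy in electronic energy between the reactant and the product, each at its lowest located minimum at B3LYP-D3(BJ)/def2-TZVP//B3LYP-D3(BJ)/def2-SVP in the gas phase. For the shift, going from B3LYP-D3(BJ)/def2-SVP to B3LYP-D3(BJ)/def2-TZVP//B3LYP-D3(BJ)/def2-SVP, in electronic energy in the gas phase, moves the barrier, counted from the reactant at its lowest located minimum, by 0.8 kcal/mol: the two values count as about the same.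

Last on my list comes another functional with another basis set. This single point gives the step a barrier that comes to 13.8 kcal/mol in electronic energy above the reactant at its lowest located minimum at ωB97X-D/6-311+G(d,p)//B3LYP-D3(BJ)/def2-SVP in the gas phase. Beside it comes a -18.6 kcal/mol reaction energy in electronic energy between the reactant and the product, each at its lowest located minimum at ωB97X-D/6-311+G(d,p)//B3LYP-D3(BJ)/def2-SVP in the gas phase. For the shift, going from B3LYP-D3(BJ)/def2-SVP to ωB97X-D/6-311+G(d,p)//B3LYP-D3(BJ)/def2-SVP, in electronic energy in the gas phase, raises the barrier, counted from the reactant at its lowest located minimum, by 2.2 kcal/mol.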